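On the left of `N#CC[S:7](=O)CC#N.C1CC1[C:4](=[O:1])[O:8][OH:9]>>N#CC[S:7](=O)(CC#N)=[O:9].C1CC1[C:4]([OH:1])=[O:8]`, S7 bears one oxygen and two methylene groups, each with its own cyano group, while C4 bears the cyclopropyl ring, the carbonyl oxygen O1 and the peroxy oxygen O8, which is joined to O9. H9 sits on O9, the same oxygen that ends up on S7, and O1 lies two bonds from O8 through C4. As drawn, from left to right, this step is an oxidation of a sulfoxide to a sulfone by a peracid. The barrier is computed for the neutral sulfoxide and the neutral peracid in the gas phase, so it gives no rate, and this step alone does not show how a sulfoxide compares with its sulfide. Partner A is `N#CC[S:7](=O)CC#N`, which bears S7, and partner B is `[O:1]=[C:4]([O:8][OH:9])C1CC1`, which bears O1, H9, C4, O8 and O9.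

Two bonds have to form, S7-O9 and H9-O1, and two have to break, O9-H9 and O9-O8. Within the acid group, C4-O1 drops to a single bond and O8-C4 rises to a double bond. How long are the four bonds at the transition state, and how far has each come? Does the breaking of O9-O8 run ahead of the shift of H9? Does H9 leave O9 in step with its arrival at O1?

The optimised transition state has a single imaginary frequency of 438i cm-1 and S7-O9 at 1.98 Å and H9-O1 at 1.50 Å and O9-H9 at 1.04 Å and O9-O8 at 1.86 Å at the transition state. The two breaking bonds begin at an O9-O8 distance of 1.43 Å at the reactant end of the path and an O9-H9 distance of 0.99 Å. The bond orders are of Wiberg's kind, in the IAO basis and the charges are IAO charges, at B3LYP-D3(BJ)/def2-SVP. On the oxygen transfer, O9-O8 has made 53% of its change in bond order at the transition state, and S7-O9 has made 37% of its change in bond order. On the hydrogen shift, H9-O1 has made 21% of its change in bond order, and O9-H9 has made 17% of its change in bond order. Along the path H9-O1 lags behind O9-O8, and along the path H9-O1 and O9-H9 change together. On average the four forming and breaking bonds stand at 32% of their change in bond order at the transition state, and the transition state is early. The path has a single stage.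

Which partner gives electrons? Partner A has given up 0.42 e of charge at the transition state, and partner B has taken up 0.42 e of charge at the transition state.

How high is the barrier? The setting, unless another is named: electronic energy, ωB97M-V/def2-TZVP//B3LYP-D3(BJ)/def2-SVP, the gas phase, with a barrier measured from the separated molecules. The calculation arrives at a 23.6 kcal/mol barrier in electronic energy above the separated molecules at ωB97M-V/def2-TZVP//B3LYP-D3(BJ)/def2-SVP in the gas phase. What does it cost to bend each partner into shape? The electronic distortion energy of partner A at B3LYP-D3(BJ)/def2-SVP in the gas phase, 1.5 kcal/mol, is smaller than that of partner B, 30.6 kcal/mol. The 1.5 kcal/mol of electronic energy to distort partner A, the 30.6 kcal/mol of electronic energy to distort partner B and the electronic interaction energy of -20.8 kcal/mol between them add up to the barrier of 11.3 kcal/mol in electronic energy above the separated molecules at B3LYP-D3(BJ)/def2-SVP in the gas phase. Where does the step end? Its products lie at a reaction energy that comes to -66.3 kcal/mol in electronic energy between the separate, relaxed molecules of the two sides at ωB97M-V/def2-TZVP//B3LYP-D3(BJ)/def2-SVP in the gas phase.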